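`C1CC1[NH2+:8][BH3-:3].C[C:7](CC(F)F)=[O:4]>>C1CC1[NH:8][BH2:3].C[C@@H:7](CC(F)F)[OH:4]`

`C1CC1[NH2+:8][BH3-:3].C[C:7](CF)=[O:4]>>C1CC1[NH:8][BH2:3].C[C@@H:7](CF)[OH:4]`

The pair shown is made of two reactions of a single class: from left to right as drawn, a transfer of two hydrogens from an amine borane to a carbonyl group each time.

The one change between the two structures lies in the ketone: the difluoromethyl member has a difluoromethyl group where the fluoro member has a fluorine atom. In both members the left-hand side holds two molecules. One is the amine borane, with a cyclopropyl ring on N8, a positive formal charge on N8 and a negative formal charge on B3; it carries H8 on N8 and H3 on B3. The other is the ketone, with C7 double-bonded to O4. The right-hand side of each member also holds two molecules: a neutral boron compound, in which N8 stays joined to B3, and an alcohol. The right-hand side has two bonds that the left-hand side lacks, H8-O4 and H3-C7, and two bonds are gone, H8-N8 and B3-H3. C7-O4 drops to a single bond. On each side of each member, the changed group is attached to the methylene carbon bonded to C7. It therefore stands one carbon away from C7, on an atom whose drawn bonds to its neighbours stay in place.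

One definition serves both members: right-hand side less left-hand side, taken between the separate, relaxed molecules of the two sides; reaction energies are ranked with their signs, the more negative being the lower, and not ranked at 1.0 kcal/mol or less apart; the level B3LYP-D3(BJ)/def2-SVP and the gas phase are common to the four reaction energies; the same structures, optimised at B3LYP-D3(BJ)/def2-SVP, are used for both kinds of energy, and the harmonic frequencies come from that level; in the zero-point-corrected energy each molecule's electronic energy is raised by the zero-point energy of its harmonic vibrations.

In electronic energy the reaction energy of the difluoromethyl member is -19.5 kcal/mol and that of the fluoro member -20.8 kcal/mol, so that the fluoro member lies 1.3 kcal/mol lower.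

For the reaction energy in the zero-point-corrected energy the calculation returns -18.0 kcal/mol for the difluoromethyl member and -19.0 kcal/mol for the fluoro member: too close to call, the difference being 1.0 kcal/mol.

Subtracting the difluoromethyl member's reaction energy from the fluoro member's gives the energy of a formal exchange: the fluoro member's reaction forwards, the difluoromethyl member's backwards.

The difluoromethyl member's reaction energy shifts by +1.5 kcal/mol between electronic energy and the zero-point-corrected energy; the fluoro member's shifts by +1.8 kcal/mol; the difference between the two changes by 0.3 kcal/mol, from -1.3 kcal/mol to -1.0 kcal/mol.

For this class the count runs over 271 pairs, which draw on 249 reactions: the median sizes are 1.5 kcal/mol for the shift of a reaction energy and 0.2 kcal/mol for the change of a difference; in eight pairs out of ten the change stays at 0.4 kcal/mol or less; for the 198 pairs that can be ranked in electronic energy, the ranking in the zero-point-corrected energy is the same in 186, reversed in none and too close to call in 12; this pair is part of that count.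

If a further pair from the class is to be judged, the difference in electronic energy is kept as the estimate in the zero-point-corrected energy, with 0.4 kcal/mol either way covering eight cases out of ten; of the 198 ranked pairs the ranking survives in 186; the 0.2 kcal/mol of a difference compares with 1.5 kcal/mol for a reaction energy on its own: at least double; agreement between the two settings is counted; the accuracy of the harmonic treatment is a separate matter.

For this pair the rule is off by 0.3 kcal/mol, a miss within the 0.4 kcal/mol that covers eight pairs in ten; and a ranking is possible in electronic energy (the fluoro member lower) but not in the zero-point-corrected energy.

How often such an estimate holds was counted on some computed cases of the class; for further cases it may hold less often.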